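Start with me at the reactant end of the path, with the two molecules exactly as they are drawn. Here is the whole step: `COC(=O)[N:3]=[N+:5]=[N-:7].Fc1cc(F)cc([C:8]#[CH:4])c1>>COC(=O)[n:3]1[n:5][n:7][cH:4][c:8]1-c1cc(F)cc(F)c1`. On the left you have the azide `COC(=O)[N:3]=[N+:5]=[N-:7]`. Follow its chain of three nitrogen atoms. N3 carries the ester group, N5 stands in the middle, and N7 is the end of the chain, with a double bond between N5 and N7. Beside it you have the alkyne `[CH:4]#[C:8]c1cc(F)cc(F)c1`. C8 carries a benzene ring with two fluorine atoms on it, C4 is the terminal carbon with its hydrogen, and between C8 and C4 you see the triple bond.

Now turn to the right-hand side. There you find a five-membered ring made of N3, N5, N7, C4 and C8. Walk round it: N3 is bonded to N5 and to C8, N7 to N5 and to C4, and C4 to C8. The ester group stays on N3, the fluorinated benzene ring stays on C8, and C4 keeps its hydrogen. Notice how the labels pair up: N3, the nitrogen with the ester group, meets C8, the carbon with the ring, and N7, the end nitrogen, meets C4, the carbon with the hydrogen. So two bonds form, N3-C8 and N7-C4. The step drawn here, read from left to right, is a 1,3-dipolar cycloaddition of an azide to an alkyne.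

Two things to fix as we set out along the path. Unless something else is named, barriers are counted from the complex of the two partners and given in electronic energy, in the gas phase, at B3LYP-D3(BJ)/def2-SVP. The charges are IAO charges and the bond orders are of Wiberg's kind, in the IAO basis.

Now take the pairs N3 with C8 and N7 with C4 and find them on the path: 3% into the stretch of the path in which the bonds change, the electronic energy at B3LYP-D3(BJ)/def2-SVP in the gas phase stands at 15.7 kcal/mol above the complex of the two partners; N3-C8 is 2.49 Å long (bond order 0.06), N7-C4 is 2.45 Å long (0.09).

Where does the transition state lie? The transition state is reached at 29% of the stretch of the path in which the bonds change. How high does the path go there? The calculation arrives at a barrier that comes to 22.0 kcal/mol in electronic energy above the complex of the two partners at B3LYP-D3(BJ)/def2-SVP in the gas phase. Beside it stands a barrier that comes to 26.8 kcal/mol in electronic energy above the complex of the two partners at ωB97M-V/def2-TZVP//B3LYP-D3(BJ)/def2-SVP in the gas phase. How far have the two forming bonds come at that saddle point? At the transition state the two forming bonds stand, on average, at 23% of their change in bond order; under 40% counts as early and over 60% as late, so it is early; the per cent of the stretch measures something else, the place on the way. The path has a single stage.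

Go on along the path and look again at N3-C8 and N7-C4: 99% into the stretch of the path in which the bonds change, the electronic energy at B3LYP-D3(BJ)/def2-SVP in the gas phase stands at 40.1 kcal/mol below the complex of the two partners; N3-C8 is 1.49 Å long (bond order 1.10), N7-C4 is 1.38 Å long (1.27). The point at 99% of that stretch is not the path's end: its energy stands 14.4 kcal/mol above the minimum at the product end of the path. Across the step the calculation finds a reaction energy of -54.5 kcal/mol in electronic energy between the minima at the two ends of the path at B3LYP-D3(BJ)/def2-SVP in the gas phase.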